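Study notes on one sulfoxide step. The forecaster could see the structures, the bonds that change, the level, the medium and what was asked, and it could see no number of the calculation. So everything in its reasoning has to come from the drawing, and I start there too.

The step: `COC(=O)C[S@@:9]([CH2:1][CH:7]=[CH2:6])=[O:2]>>COC(=O)C[S:9][O:2][CH2:6][CH:7]=[CH2:1]`.

The step drawn here, read from left to right, is a [2,3]-sigmatropic rearrangement of an allylic sulfoxide or selenoxide (the Mislow-Evans type).

Reading the drawing: S9 carries O2, the methylene that leads to the ester group, and a three-carbon allyl chain attached through C1. The chain runs C1, C7, C6, with its double bond between C7 and C6 on the left. On the right, O2 is bonded to both S9 and C6, and the chain ends in a double bond between C7 and C1. So C6-O2 forms and C1-S9 breaks, in the same step. C7-C1 rises to a double bond, C6-C7 drops to a single bond, and S9-O2 drops to a single bond. The reacting atoms S9, C1, C7, C6 and O2 form a ring of five atoms at the transition state, and the ester group and its methylene stay outside that ring.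

The forecaster reasoned that the breaking sulfur-carbon bond should be weak and polarizable, and that the sulfoxide oxygen should be strongly nucleophilic toward the allylic carbon. The forecaster judged that the ester-bearing methylene would make sulfur a slightly better leaving group and oxygen slightly less basic, and that the two effects would roughly cancel. It expected the product to lie above the reactant in the gas phase because a weaker single bond to oxygen would replace a strong one with partial double-bond character. That should push the transition state toward the product side and add a little to the barrier. The forecaster concluded with one figure for the electronic barrier. For the geometry it expected C1-S9 to be substantially stretched and C6-O2 to be still long. The forecaster judged the two bonds to be at a comparable stage, and it concluded that the transition state should be central.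

From here on it is the calculation. Ground rules for the energies: unless something else is named, barriers are counted from the reactant at its lowest located minimum and given in electronic energy, in the gas phase, at ωB97M-V/def2-TZVP//B3LYP-D3(BJ)/def2-SVP. The saddle point carries a single imaginary frequency of 271i cm-1, and the path has a single stage.

One side question before the height itself: how far does a continuum medium move the barrier? Acetonitrile comes up now.

The barrier, counted from the reactant at its lowest located minimum, rises by 2.4 kcal/mol on the way from the gas phase into a conductor-like polarizable continuum model of acetonitrile, at B3LYP-D3(BJ)/def2-SVP, in electronic energy. The barrier, counted from the reactant at its lowest located minimum, rises by 1.4 kcal/mol on the way from the gas phase into the SMD (solvation model based on density) continuum model of acetonitrile, at B3LYP-D3(BJ)/def2-SVP, in electronic energy.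

Then toluene, with the same two kinds of model.

The barrier, counted from the reactant at its lowest located minimum, rises by 1.3 kcal/mol on the way from the gas phase into a conductor-like polarizable continuum model of toluene, at B3LYP-D3(BJ)/def2-SVP, in electronic energy. The barrier, counted from the reactant at its lowest located minimum, moves by 0.4 kcal/mol on the way from the gas phase into the SMD (solvation model based on density) continuum model of toluene, at B3LYP-D3(BJ)/def2-SVP, in electronic energy: the two values count as about the same.

Back to the gas phase and the height of the climb. With the saddle point and the minima on both sides kept as optimised at B3LYP-D3(BJ)/def2-SVP, the barrier in electronic energy above the reactant at its lowest located minimum in the gas phase comes to 14.9 kcal/mol at B3LYP-D3(BJ)/def2-SVP, 16.7 kcal/mol at B3LYP/6-31G(d), 18.3 kcal/mol at PBE0-D3(BJ)/def2-SVP, 21.1 kcal/mol at ωB97X-D/def2-SVP and 27.2 kcal/mol at ωB97M-V/def2-TZVP. The blind forecast of 22.0 kcal/mol for the barrier in electronic energy above the reactant at its lowest located minimum at ωB97M-V/def2-TZVP//B3LYP-D3(BJ)/def2-SVP in the gas phase came out 5.2 kcal/mol too low.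

Next, the two bonds that carry the reaction. The bond that breaks starts at C1-S9 at 1.88 Å at the reactant end of the path. The optimised saddle point has C1-S9 at 2.50 Å at the transition state. The forecast of 2.30 Å for C1-S9 came out 0.20 Å too short.

Now the new bond. The path ends with C6-O2 at 1.43 Å at the product end of the path. The saddle point structure has C6-O2 at 2.08 Å at the transition state. The forecast of 2.05 Å for C6-O2 came out 0.03 Å too short, which counts as a hit.

Now the electronic side: the bond orders are of Wiberg's kind, in the IAO basis and the charges are IAO charges, at B3LYP-D3(BJ)/def2-SVP. The saddle point has C6-O2 with a bond order of 0.36 at the transition state and C1-S9 with a bond order of 0.34. Around the ring the calculation has C7-C1 with a bond order of 1.48, C6-C7 with a bond order of 1.47 and S9-O2 with a bond order of 1.18. For the charges, the sulfur pairs 1.03 e on S9 at the reactant end of the path with 0.66 e on S9 at the transition state. The oxygen pairs -0.85 e on O2 at the reactant end of the path with -0.68 e on O2 at the transition state.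

What carries the motion over the saddle point? C6-O2 makes up 70% of the stretching of the two forming and breaking bonds in the imaginary mode, and C1-S9 makes up 30% of the stretching of the two forming and breaking bonds in the imaginary mode.

How far has each bond come? C6-O2 has made 36% of its change in bond order at the transition state, and C1-S9 has made 59% of its change in bond order. At the transition state, C1-S9 is further along than C6-O2. By this measure, the gap between them is wider than the forecaster expected when it put them at a comparable stage. The two forming and breaking bonds have made 47% of their change in bond order on average at the transition state, with a synchronicity of 0.76 at the transition state. The blind forecast that the transition state would be central holds: the transition state is central.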